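`CC/[CH:3]=[N+:9](/C)[O-:5].CO/[CH:7]=[CH:4]/C`

Both reactions start from the same molecule, `CC/[CH:3]=[N+:9](/C)[O-:5]`: C3 is double-bonded to N9, and N9 carries O5, with a formal positive charge on N9 and a formal negative one on O5. In both, the other partner is an alkene with a double bond between C4 and C7 and a methyl group on C4. The one thing altered is the group on C7: a methoxy group in `CO/[CH:7]=[CH:4]/C`, a methyl group in `C/[CH:4]=[CH:7]/C`. The methoxy member is drawn in full as `CC/[CH:3]=[N+:9](/C)[O-:5].CO/[CH:7]=[CH:4]/C>>CC[C@@H:3]1[N:9](C)[O:5][C@H:7](OC)[C@H:4]1C`. Two bonds form, C3-C4 and O5-C7, and a five-membered ring closes through C3, N9, O5, C7 and C4. C3-N9 and C4-C7 each drop to a single bond. The altered group thus sits on an atom that gains a bond: C7, whose new partner is O5.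

What has to be known? Does the group on C7 move the barrier at all, and in which direction? What charge do C7 and O5 hold at the transition state in each member? Do the two new bonds change as evenly in one member as in the other?

The barrier needs a convention: unless something else is named, an energy here is an electronic energy at ωB97M-V/def2-TZVP on geometries from B3LYP-D3(BJ)/def2-SVP in the gas phase and a barrier is counted from the separated molecules. In the calculation, going from the methyl member to the methoxy member lowers the barrier in electronic energy above the separated molecules at ωB97M-V/def2-TZVP//B3LYP-D3(BJ)/def2-SVP in the gas phase by 2.4 kcal/mol, from 16.5 kcal/mol to 14.1 kcal/mol.

That is a statement about energy alone. What do the two transition states look like? Comparing them takes a further convention: charges are IAO charges and bond orders are Wiberg bond orders in the IAO basis, at B3LYP-D3(BJ)/def2-SVP. Where on the path do they stand? The transition state is early in both members. How far have the two forming bonds come, and what charge does C3 hold? The two members are about the same in the mean share of their change in bond order that the two forming bonds have made and the charge on C3, all at the transition state.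

That leaves the atoms around the altered group. C7 carries it, and the question of charge belongs there. At this atom, the charge on C7 at the transition state of the methoxy member, 0.11 e, is more positive than that at the transition state of the methyl member, -0.07 e. O5 is the atom bonding to C7: what does it hold? The charge on O5 at the transition state of the methoxy member, -0.51 e, is more negative than that at the transition state of the methyl member, -0.46 e. C4, the alkene carbon taking up C3, comes next: the charge on C4 at the transition state of the methoxy member, -0.20 e, is more negative than that at the transition state of the methyl member, -0.17 e.

How evenly do the two new bonds change? On this point, the synchronicity at the transition state of the methyl member, 0.92, is larger than that at the transition state of the methoxy member, 0.81.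

Where does the step end? For the finished ring, the reaction energy in electronic energy between the separate, relaxed molecules of the two sides at ωB97M-V/def2-TZVP//B3LYP-D3(BJ)/def2-SVP in the gas phase for the methoxy member, -36.4 kcal/mol, is lower than that for the methyl member, -33.0 kcal/mol.

One check remains, on the method behind the barrier: the barrier in electronic energy above the separated molecules at B3LYP-D3(BJ)/def2-SVP in the gas phase for the methyl member, 11.2 kcal/mol, is higher than that for the methoxy member, 8.6 kcal/mol.

Does the charge on O5 go along with the barrier in this pair?

In this pair the lower barrier in electronic energy above the separated molecules at ωB97M-V/def2-TZVP//B3LYP-D3(BJ)/def2-SVP in the gas phase goes with the more negative charge on O5 at the transition state.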